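`[N-:8]=[N+:5]=[O:6].O=C(OCc1ccccc1)[CH:3]=[CH2:9]`

Five atoms make the ring in which the bonds change at the saddle point: O6, N5, N8, C3 and C9. I start there. Three of them come from `[N-:8]=[N+:5]=[O:6]`, a chain of three atoms with O6 at one end and N8 at the other. The remaining two are the alkene carbons of `O=C(OCc1ccccc1)[CH:3]=[CH2:9]`. C3 carries the benzyl ester group. C9 is the methylene end.

Now I join the ends. O6-C9 forms. N8-C3 forms. That gives `O=C(OCc1ccccc1)[C@H:3]1[N:8]=[N:5][O:6][CH2:9]1`. In the drawn product C9-C3 drops to a single bond, and O6-N5 drops to a single bond as well. The ester group stays on C3 and takes no part in the changes. At the saddle point, the ester carbonyl group is s-cis to the reacting C9-C3 double bond.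

The saddle point and the minima on both sides were optimised at B3LYP-D3(BJ)/def2-SVP. Every further level here is a single point on those structures. That leaves my questions. How high is the barrier at the geometry's own level? What does a change of basis set do to it? What does a change of both names in the level do?

I need a convention before any energy: unless something else is named, an energy here is an electronic energy at B3LYP-D3(BJ)/def2-SVP in the gas phase, and a barrier is counted from the separated molecules.

I take the shifts before the barriers. I keep the method and change the basis set, and the calculation finds that going from B3LYP-D3(BJ)/def2-SVP to B3LYP-D3(BJ)/def2-TZVP//B3LYP-D3(BJ)/def2-SVP, in electronic energy in the gas phase, raises the barrier, counted from the separated molecules, by 3.3 kcal/mol. Then I turn to the third level, where going from B3LYP-D3(BJ)/def2-SVP to ωB97M-V/def2-TZVP//B3LYP-D3(BJ)/def2-SVP, in electronic energy in the gas phase, raises the barrier, counted from the separated molecules, by 4.7 kcal/mol.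

Now the barriers themselves, in that same order of levels. For this one saddle point, the barrier in electronic energy above the separated molecules in the gas phase, always with the saddle point and the minima on both sides as optimised at B3LYP-D3(BJ)/def2-SVP, comes to 23.1 kcal/mol at B3LYP-D3(BJ)/def2-SVP, 26.4 kcal/mol at B3LYP-D3(BJ)/def2-TZVP and 27.7 kcal/mol at ωB97M-V/def2-TZVP.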